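Here is the drawing on our board: `N#Cc1ccc(Cn2cncc2COc2cc[c:7]([C:8]#N)[c:10](-[c:1]3[cH:4]ccc4ccc[cH:3][c:5]43)[cH:2]2)cc1`. We begin at the far end, at the benzene ring with its cyano group, and follow the ring across to the benzylic methylene, which brings us to a nitrogen of the imidazole. The neighbouring imidazole carbon carries another methylene, an ether oxygen follows, and that oxygen sits on the benzene ring that holds C10. OrbMol v2 (a neural network potential) yielded both energies and geometries. C10-C1 is the moving part, and it ties this ring to a naphthalene. No bond forms or breaks: this is a rotation around the bond linking two aromatic rings, through the plane. Let us write the neighbours of the moving bond on the board. Around C10-C1, C7 bears a cyano group, C2 bears a hydrogen, C5 belongs to a fused ring and C4 bears a hydrogen. In the flat form C7 lines up with C4, and C2 with C5. A second flat form, C7 beside C5, was left out. Before we read any calculated value, we set down how the forecaster reasoned.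

The forecaster read the bond as a link between a benzene ring and a naphthalene, with the peri hydrogen H3 and the cyano group both resisting a common plane. It expected the rings to begin close to perpendicular, leaning off that angle because some overlap survived and the linear nitrile was slim. It judged this passage the easier of the flat routes, since the cyano group stayed away from the peri hydrogen. Even so, it saw H2 pressed against H3 and C8 pressed against H4 at once, and it counted the hydrogen contact as the dearer of them. It took the relief to come mainly from splayed bond angles and buckled rings, with the small cyano carbon bending away. It set the distant benzyl imidazole arm aside as hardly mattering, and it added the contacts together to reach its barrier.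

Now we follow the calculated path along the torsion. At the top the twist about C10-C1 comes to 10°; it is about 55° at the outset and about 60° at the finish. On the twist at the start the forecaster named 72°, which is about 17° too wide. The torsion angle C7-C10-C1-C5 measures 165° at the top. What do the contacts look like as the rings pass? At the top, where C7 meets C4, C8···H4 is down to 2.09 Å. At the top, where C2 meets C5, H2···H3 is down to 1.67 Å. We also check the framework around the moving bond. The angle C2-C10-C1 moves from 120° at the outset to 122° at the top and to 119° at the finish, and C10-C1 is 1.49 Å at the outset, 1.50 Å at the top and 1.49 Å at the finish.

We turn to the energy column. The zero is the starting minimum, in gas-phase electronic energy, unless noted. The passage costs a barrier of 20.3 kcal/mol in electronic energy. The path began from one initial conformer. The guess of 13.5 kcal/mol for the barrier in electronic energy turned out 6.8 kcal/mol too low. The potential approximates ωB97M-V in def2-TZVPD. Beside that entry we write a free energy barrier of 21.0 kcal/mol at 298 K (low modes after Grimme), and the same column lists 18.4 kcal/mol in electronic energy for the reverse step. The end lies 1.9 kcal/mol above the start in electronic energy, and the free energy of the step at 298 K comes to 1.3 kcal/mol.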